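`Fc1ccccc1[C@@H:3]1[CH:5]=[CH:2][O:6]1`

In the reactant an ortho-fluorophenyl group and one hydrogen sit on C3, while C2 and C5 carry one hydrogen each: `Fc1ccccc1[C@@H:3]1[CH:5]=[CH:2][O:6]1>>Fc1ccccc1/[CH:3]=[CH:5]/[CH:2]=[O:6]`. The step drawn here, read from left to right, is a four-electron ring opening of a 2H-oxete.

The reactant holds a four-membered ring of one oxygen and three carbons, and a carbon-carbon double bond forms one edge of that ring. The fluorine stands on the aryl carbon next to the one that bears C3. As drawn, C3 is a stereocentre. The product is an open-chain unsaturated aldehyde of the same atoms: the aryl group stands at one end of a three-carbon chain, and the aldehyde group at the other end, with C2 as its carbon and O6 as its oxygen. One bond breaks, O6-C3, the ring bond between the oxygen and the aryl-bearing carbon. No bond forms between atoms that are apart in the reactant. O6-C2 rises to a double bond, the carbonyl group of the aldehyde. C5-C3 rises to a double bond, drawn trans, with the aryl group on C3 and the aldehyde carbon on C5 on opposite sides. C2-C5 drops to a single bond. The stereocentre at C3 is gone on the product side.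

The class is one in which one molecule becomes another; geometries, harmonic frequencies and energies are all computed at B3LYP-D3(BJ)/def2-SVP in the gas phase; the two reaction energies told here are taken between the reactant and the product, each at its lowest located minimum, as the product side's energy less the reactant side's. The correction of this step is -0.3 kcal/mol: its reaction energy is -33.8 kcal/mol in electronic energy and -34.1 kcal/mol with zero-point energy. Every vibration keeps some energy even at absolute zero, its zero-point energy; the number of molecules stays the same, so no free motion is traded for vibration: the correction comes from vibrations that have grown stiffer or softer. Whatever the class, over 14,077 computed steps in which one molecule becomes another, the largest with 26 non-hydrogen atoms, the median correction is 0.0 kcal/mol, four in five from -0.9 kcal/mol to +1.8 kcal/mol; where no class is known, nothing is added to the electronic reaction energy; keep a margin of 1.8 kcal/mol. -0.5 kcal/mol is the median correction of 319 counted steps of this one class; four in five of them lie from -0.9 kcal/mol to -0.2 kcal/mol; the step told here stands inside that range. For a further step of the class: take 0.5 kcal/mol off its electronic reaction energy to obtain the one with zero-point energy; margin 0.4 kcal/mol, as far as that range reaches from the median; neither margin says how accurate a reaction energy is at this level: each measures the spread of the correction. On this step the coarser rule adds nothing: -33.8 kcal/mol against -34.1 kcal/mol computed, 0.3 kcal/mol apart, inside the coarser rule's margin of 1.8 kcal/mol. With the class's median instead, -33.8 kcal/mol less 0.5 kcal/mol makes -34.3 kcal/mol, 0.2 kcal/mol away from the computed -34.1 kcal/mol, inside the class's margin of 0.4 kcal/mol; here the class's rule comes nearer.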